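Student: What can I read off this step, and what margin do I keep on the next one of its kind?

Tutor: Start at the reacting atoms. In `O=CC[C:2]1(F)[N:7]=[N:4]1`, C2 carries a fluorine atom and a methylene group, and the methylene is bonded to an aldehyde group. N7 and N4 carry no substituents. The full step is `O=CC[C:2]1(F)[N:7]=[N:4]1>>O=CC[C:2]F.[N:7]#[N:4]`. The step drawn here, read from left to right, is a loss of dinitrogen from a diazirine to a carbene. The reactant holds a three-membered ring of C2, N7 and N4. The product side has two molecules. The first, `O=CC[C:2]F`, is the carbene, in which C2 has two neighbours, the fluorine atom and the methylene carbon. The second, `[N:7]#[N:4]`, is dinitrogen, with N7 and N4 bonded only to each other. C2-N7 and C2-N4 break, and no new bond joins atoms that were apart. N7-N4 is drawn double in the ring and triple in dinitrogen.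

All energies are electronic energies in the gas phase; reaction energies are differences between the separate, relaxed molecules of the two sides; the two levels differ in how the energy is computed, not in the structures: the geometries are those of B3LYP-D3(BJ)/def2-SVP. This step's reaction energy reads 11.4 kcal/mol at B3LYP/def2-SVP and 13.8 kcal/mol at B3LYP-D3(BJ)/def2-SVP, a shift of +2.4 kcal/mol. Within the class, over 106 counted steps, the median shift is +3.3 kcal/mol and eight of ten fall between +2.5 kcal/mol and +4.5 kcal/mol; this step, one of those counted, lies under that span. On a further step of the class, the estimate of the reaction energy at B3LYP-D3(BJ)/def2-SVP is the value at B3LYP/def2-SVP plus 3.3 kcal/mol, usually to within 1.2 kcal/mol, that span's farthest reach from its median; the margin is on the shift between the two levels alone, not on how accurate either level is. This step by the rule: 11.4 kcal/mol plus 3.3 kcal/mol comes to 14.7 kcal/mol; the value computed at B3LYP-D3(BJ)/def2-SVP is 13.8 kcal/mol, 0.9 kcal/mol away, inside the margin; without the median shift the two values lie 2.4 kcal/mol apart; a step beyond the span's end nearer the median can still lie inside the margin, which is the span's longer side.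

How often such an estimate holds was counted on some computed cases of the class; for further cases it may hold less often.

B3LYP-D3(BJ)/def2-SVP puts this step's reaction energy too high: on the same geometries ωB97M-V/def2-TZVP gives +7.6 kcal/mol.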